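`CO[c:2]1[cH:1][cH:9]o[cH:8]1.C1CC([CH:4]=[O:3])C1`

How high is the barrier of this step, when so many different numbers can be quoted for it?

Start with the drawing. In the furan, the methoxy group sits on C2, and C2 is bonded to C1 and C8. The ring oxygen joins C8 to C9, and C1 links C2 to C9. In the aldehyde, the cyclobutyl group sits on the carbonyl carbon C4, which carries O3. The reaction as drawn is `CO[c:2]1[cH:1][cH:9]o[cH:8]1.C1CC([CH:4]=[O:3])C1>>CO[C:2]1=[CH:1][C@H:9]2O[C@@H:8]1[C@@H:4](C1CCC1)[O:3]2`. Two bonds form: C8-C4 and C9-O3. As drawn, from left to right, this step is a hetero-Diels-Alder reaction of a diene with a heterodienophile.

The forecaster reasoned that the furan would have to give up its ring stabilization. It reasoned that a carbonyl group would be a poor dienophile because its pi bond would be strong and polarized. The methoxy group on C2 should help the attack. The forecaster judged that the cyclobutyl group on C4 would roughly cancel that help. From the structures one would expect a high barrier. The two new sigma bonds were expected to only slightly outweigh the lost carbonyl pi bond and the lost ring stabilization, so the reaction energy should be negative.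

To put a number on the climb, one convention comes first. The setting, unless another is named: electronic energy, ωB97M-V/def2-TZVP//B3LYP-D3(BJ)/def2-SVP, the gas phase, with a barrier measured from the separated molecules. The calculation gives the step a barrier that comes to 18.8 kcal/mol in electronic energy above the separated molecules at ωB97M-V/def2-TZVP//B3LYP-D3(BJ)/def2-SVP in the gas phase. As for the height of the climb, the blind forecast of 29.0 kcal/mol for the barrier in electronic energy above the separated molecules at ωB97M-V/def2-TZVP//B3LYP-D3(BJ)/def2-SVP in the gas phase lies 10.2 kcal/mol over the calculated value.

Now we change the kind of energy and keep the saddle point. With zero-point energy included, the step shows a barrier that comes to 20.5 kcal/mol in electronic energy with zero-point energy above the separated molecules at ωB97M-V/def2-TZVP//B3LYP-D3(BJ)/def2-SVP in the gas phase. Next comes a barrier that comes to 19.7 kcal/mol in enthalpy above the separated molecules at ωB97M-V/def2-TZVP//B3LYP-D3(BJ)/def2-SVP in the gas phase. The step then shows a barrier that comes to 34.4 kcal/mol in free energy (harmonic, 1 atm) above the separated molecules at ωB97M-V/def2-TZVP//B3LYP-D3(BJ)/def2-SVP in the gas phase. Grimme's treatment of the low modes leaves a barrier that comes to 34.6 kcal/mol in free energy (low modes after Grimme, 1 atm) above the separated molecules at ωB97M-V/def2-TZVP//B3LYP-D3(BJ)/def2-SVP in the gas phase.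

The standard state of a free energy says at which pressure or concentration the molecules are counted, and for a dissolved substance the reference is a fixed concentration. At that concentration the harmonic treatment shows a barrier that comes to 32.5 kcal/mol in free energy (harmonic, 1 M) above the separated molecules at ωB97M-V/def2-TZVP//B3LYP-D3(BJ)/def2-SVP in the gas phase. The low-mode treatment there shows a barrier that comes to 32.7 kcal/mol in free energy (low modes after Grimme, 1 M) above the separated molecules at ωB97M-V/def2-TZVP//B3LYP-D3(BJ)/def2-SVP in the gas phase.

Now the starting point. The two partners can also sit together as a complex, and the count can begin there. From that zero we have a barrier that comes to 22.2 kcal/mol in electronic energy above the complex of the two partners at ωB97M-V/def2-TZVP//B3LYP-D3(BJ)/def2-SVP in the gas phase. The free-energy counterpart from the same zero is a barrier that comes to 26.3 kcal/mol in free energy (harmonic, 1 atm) above the complex of the two partners at ωB97M-V/def2-TZVP//B3LYP-D3(BJ)/def2-SVP in the gas phase. How far apart do the two zeros lie? Counted from the complex of the two partners the barrier in electronic energy at B3LYP-D3(BJ)/def2-SVP in the gas phase is 5.8 kcal/mol higher than counted from the separated molecules. One caution: in a basis of this size each partner borrows the other's basis functions once the two are close, which lowers the complex and the transition state by a few kcal/mol against the separated molecules (basis-set superposition).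

Finally, where does the step lead? The two sides show a -5.1 kcal/mol reaction energy in electronic energy between the separate, relaxed molecules of the two sides at ωB97M-V/def2-TZVP//B3LYP-D3(BJ)/def2-SVP in the gas phase. The path has a -1.5 kcal/mol reaction energy in electronic energy between the minima at the two ends of the path at ωB97M-V/def2-TZVP//B3LYP-D3(BJ)/def2-SVP in the gas phase. The geometry method shows a 5.3 kcal/mol reaction energy in electronic energy between the minima at the two ends of the path at B3LYP-D3(BJ)/def2-SVP in the gas phase. The blind forecast of -7.0 kcal/mol for the reaction energy in electronic energy between the separate, relaxed molecules of the two sides at ωB97M-V/def2-TZVP//B3LYP-D3(BJ)/def2-SVP in the gas phase lies 1.9 kcal/mol under the calculated value and counts as a hit.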